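`C/[N+:1]([CH2-:8])=[CH:2]/C#N.FC(F)(F)C(F)(F)[CH:4]=[CH2:5]>>C[N:1]1[CH2:8][CH2:5][C@@H:4](C(F)(F)C(F)(F)F)[C@H:2]1C#N`

`C/[N+:1]([CH2-:8])=[CH:2]/C#N.C[CH:4]=[CH2:5]>>C[N:1]1[CH2:8][CH2:5][C@H:4](C)[C@@H:2]1C#N`

One class holds both reactions shown: taken from left to right as drawn, either one is a 1,3-dipolar cycloaddition of an azomethine ylide to an alkene.

One group separates these two drawings: C4 of the alkene carries a pentafluoroethyl group in the pentafluoroethyl member and a methyl group in the methyl member. The bond changes are the same in both reactions, so I read them once. On the left of each stand two molecules. One is the azomethine ylide: N1 bears a methyl group, a formal plus charge and a double bond to C2, C2 bears the cyano group, and C8 is a methylene end joined to N1 with the formal minus charge on it. The other is the alkene, with C4 double-bonded to the terminal methylene carbon C5. On the right of each stands one neutral molecule, a saturated five-membered ring made up of N1, C2, C4, C5 and C8. Two bonds form: C2-C4 and C8-C5. C4-C5 drops to a single bond, and the double bond between nitrogen and C2 in the ylide is a single bond in the ring. No link between two atoms is gone; the two formal charges are. The changed group sits directly on C4, an atom whose bonds change: on the left it hangs on an alkene carbon, on the right on a ring carbon bonded to C2 and C5.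

A difference of 1.0 kcal/mol or less is too close to call; above that, the lower reaction energy is the more negative or less positive one; the four reaction energies are computed at B3LYP-D3(BJ)/def2-SVP for the gas phase; reactants and products keep the structures optimised at B3LYP-D3(BJ)/def2-SVP, where their harmonic frequencies are computed as well; either member's reaction energy is a difference between the separate, relaxed molecules of the two sides: right-hand side less left-hand side; free energy is meant at 298.15 K, with each molecule as an ideal gas at 1 atm; a product that is one molecule has less free motion than the two reactants had, and only the free energy counts that loss of entropy.

In electronic energy the pentafluoroethyl member shows a reaction energy of -59.2 kcal/mol, the methyl member one of -56.7 kcal/mol: the pentafluoroethyl member is lower in reaction energy by 2.5 kcal/mol.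

The pentafluoroethyl member's reaction energy in free energy amounts to -39.1 kcal/mol, the methyl member's to -37.7 kcal/mol; the difference comes to 1.4 kcal/mol, and the lower value belongs to the pentafluoroethyl member.

On paper, the methyl member's reaction forwards and the pentafluoroethyl member's backwards add up to an exchange, whose energy is the methyl member's reaction energy less the pentafluoroethyl member's.

As the kind of energy changes, the pentafluoroethyl member's reaction energy shifts by +20.1 kcal/mol, the methyl member's by +19.0 kcal/mol; with its sign, the difference is +2.5 kcal/mol before and +1.4 kcal/mol after the change, 1.1 kcal/mol apart.

For this class the count runs over 381 pairs, which draw on 354 reactions: 0.5 kcal/mol is the median size of a difference's change, 18.6 kcal/mol that of a reaction energy's shift; in eight pairs out of ten the change is 1.0 kcal/mol or less; a lower member can be named in electronic energy in 298 pairs: in free energy the same member is lower in 278, the other in none, and the call is too close in 20; that count includes this pair.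

If the pair is a new one of this class, carry the difference in electronic energy over unchanged; eight times out of ten the difference in free energy lies within 1.0 kcal/mol of that; the ranking is kept in 278 of 298 ranked pairs; for a single reaction energy the median shift is 18.6 kcal/mol, two times the difference's 0.5 kcal/mol or more; whether the harmonic treatment is right in itself, these counts do not say.

For this pair the rule is off by 1.1 kcal/mol, a miss outside the 1.0 kcal/mol that covers eight pairs in ten; the pentafluoroethyl member stays the lower member, in electronic energy and in free energy.

How often such an estimate holds was counted on some computed cases of the class; for further cases it may hold less often.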